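Which bonds have to be made and broken in `N#Cc1ccc([C:6]2=[CH:5][CH:3]=[CH:9][CH2:8][S:2](=O)(=O)[CH2:1]2)cc1>>N#Cc1ccc([C:6](/[CH:5]=[CH:3]\[CH:9]=[CH2:8])=[CH2:1])cc1.O=[S:2]=O`, and what becomes of C8-S2 and C1-S2?

As drawn, from left to right, this step is a cheletropic loss of sulfur dioxide from a 2,7-dihydrothiepine 1,1-dioxide to a hexa-1,3,5-triene whose middle double bond is cis along the chain.

What is the molecule on the left? The reactant `N#Cc1ccc([C:6]2=[CH:5][CH:3]=[CH:9][CH2:8][S:2](=O)(=O)[CH2:1]2)cc1` is a seven-membered ring of six carbons and one sulfur, S2. S2 carries two doubly bonded oxygens and stands between the methylene carbons C1 and C8. The ring holds two carbon-carbon double bonds, C5-C6 and C9-C3, and the single bond C3-C5 joins them. C6 is bonded to C1 and bears a benzene ring, with a cyano group para to C6. C5, C3 and C9 each carry one hydrogen.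

What stands on the right? There are two separate molecules. One is the open chain `[CH2:8]=[CH:9]/[CH:3]=[CH:5]\[C:6](=[CH2:1])c1ccc(C#N)cc1`, with six chain carbons in the order C1, C6, C5, C3, C9, C8. The other is `O=[S:2]=O`, made of S2 and its two oxygens.

Which bonds are gone? C8-S2 breaks and C1-S2 breaks, and these two are the ring bonds of S2. The ends C1 and C8 find no new partner: no bond joins them.

What is new on the product side? C6-C1 rises to a double bond. C3-C5 rises to a double bond. C8-C9 rises to a double bond. C5-C6 drops to a single bond. C9-C3 drops to a single bond. C1 and C8 are now the two methylene ends of the chain, and the benzene ring stands on the carbon next to the end C1.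

Only the level of the energy changes: the geometries are those of B3LYP-D3(BJ)/def2-SVP; the energies are electronic, in the gas phase; by reaction energy is meant the difference between the separate, relaxed molecules of the two sides.

For this step the calculation gives a reaction energy of 16.8 kcal/mol at B3LYP-D3(BJ)/def2-SVP and of 18.9 kcal/mol at B3LYP-D3(BJ)/def2-TZVP: the reaction energy shifts by +2.1 kcal/mol.

Over 137 counted steps of this class, the median shift is +3.2 kcal/mol and eight of ten fall between +1.7 kcal/mol and +3.9 kcal/mol; this step is among those counted and lies inside that span.

With a further step of this class in hand, its reaction energy at B3LYP-D3(BJ)/def2-SVP plus 3.2 kcal/mol stands for the one at B3LYP-D3(BJ)/def2-TZVP, with a margin of 1.5 kcal/mol (how far the span above reaches from its median); such a margin covers the move from one level to the other and says nothing of the error left at the second.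

For this step the rule yields 16.8 kcal/mol plus 3.2 kcal/mol, that is 20.0 kcal/mol; the calculation at B3LYP-D3(BJ)/def2-TZVP has 18.9 kcal/mol; 1.1 kcal/mol apart, inside the margin.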